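Two reactions stand side by side: the first is `C[n:8]1[cH:4]c[cH:1][c:6]1O>>C[N:8]1[CH+:4]C=[C-:1][C@@H:6]1O` and the second is `N/[CH:12]=[C:11](/O)C[C:3](O)=[O:5]>>N[C@@H:12]1[O:5][C@:3]2(O)C[C@@:11]21O`. What has to be known about each, starting from the drawings alone?

Take the first reaction. What goes in? One molecule, `C[n:8]1[cH:4]c[cH:1][c:6]1O`, a five-membered ring of four carbons and one nitrogen. N8 is the ring nitrogen and bears a methyl group. C6 is a ring neighbour of N8 and bears a hydroxyl group. C1 is the other ring neighbour of C6, and it holds the hydrogen H1. C4 is the other ring neighbour of N8 and carries a hydrogen of its own. Which bonds change? H1 leaves C1 and lands on the adjacent C6. C1-H1 breaks. C6-H1 forms. The carbons, the nitrogen and the oxygen all keep their neighbours, and the ring keeps its five members. What is there at the end that was absent at the start? In `C[N:8]1[CH+:4]C=[C-:1][C@@H:6]1O` C6 is a stereocentre with four single bonds: to N8, to C1, to the hydroxyl oxygen and to the former H1. C1 has no hydrogen left and is drawn with a negative formal charge. C4 is drawn with a positive formal charge. One double bond remains drawn in the ring, between C1 and the unlabelled ring carbon. At the transition state three of the five named atoms form a ring, and a bond that changes lies outside it. How high is the barrier, and from where is it counted?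

All barriers here stand at ωB97M-V/def2-TZVP on geometries from B3LYP-D3(BJ)/def2-SVP in the gas phase; each barrier is counted from the minimum at the reactant end of the path. Temperature 298.15 K; zero-point and thermal terms from the frequencies at B3LYP-D3(BJ)/def2-SVP. The first reaction's barrier in kcal/mol: electronic energy 70.9; with zero-point energy 68.2; enthalpy 68.0; free energy (harmonic, 1 atm) 68.3; free energy (low modes after Grimme, 1 M) 68.4.

Now the second reaction. Again the question is what goes in. It is `N/[CH:12]=[C:11](/O)C[C:3](O)=[O:5]`, an open chain. C12 bears an amino group and a hydrogen and is joined to C11 by a double bond. C11 bears a hydroxyl group. A methylene group links C11 to C3. C3 is the carbon of a carboxylic acid group, and O5 is its carbonyl oxygen. Which bonds change? C3-C11 forms. C12-O5 forms. C11-C12 drops to a single bond. C3-O5 drops to a single bond. Two bonds form and none breaks. At the transition state the reacting atoms form a ring of four atoms. What is new at the end? The product `N[C@@H:12]1[O:5][C@:3]2(O)C[C@@:11]21O` holds two rings where the chain had none. One ring has four members: C12, O5, C3 and C11. The other has three members: C3, the methylene carbon and C11. The two rings share the edge between C3 and C11. Both double bonds of the chain are gone, and C12, C3 and C11 are drawn as stereocentres. The amino group and both hydroxyl groups are carried along on their carbons.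

The barrier of the second reaction, kind by kind, in kcal/mol: 73.5 (electronic energy), 71.7 (with zero-point energy), 71.2 (enthalpy), 73.0 (free energy, harmonic, 1 atm), 72.5 (free energy, low modes after Grimme, 1 M).

What do the drawings show side by side? Each molecule bears a hydroxyl group and a nitrogen. The first reaction starts with a ring and keeps it; the second reaction starts from a chain and closes two rings. The product of the first reaction is drawn with two formal charges, that of the second reaction with none. Much differs between them, then. On which point can they be sorted? By the atoms involved, one or more of the bonds that form or break in the first reaction end at a hydrogen atom, in the second reaction none does; both start from one molecule and end as one.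

What does zero-point energy do to each barrier? In the calculation, adding zero-point energy moves the first reaction's barrier by -2.7 kcal/mol and the second reaction's by -1.8 kcal/mol: the first reaction's step is the lower by 0.9 kcal/mol. And the step that brings in the free energy? Here going from enthalpy to free energy (harmonic, 1 atm) moves the second reaction's barrier by +1.8 kcal/mol and the first reaction's by +0.3 kcal/mol: the second reaction's step is the higher by 1.5 kcal/mol.

Is either zero-point step unusual among reactions of its kind? Set against a wide collection of computed reactions, the first reaction's zero-point step, -2.7 kcal/mol, lies between the first and the last tenth of the 2,900 computed reactions from one molecule with a hydrogen among the atoms whose bonds form or break: median -3.7 kcal/mol, first and last tenth -5.5 kcal/mol and -2.6 kcal/mol. Within its own group, the second reaction's zero-point step, -1.8 kcal/mol, lies between the first and the last tenth of the 4,051 computed reactions from one molecule with no hydrogen among the atoms whose bonds form or break: median -1.8 kcal/mol, first and last tenth -3.3 kcal/mol and -0.8 kcal/mol.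

The fifth kind of energy also changes the standard state. What does that change do?

A move of the standard state from 1 atm to 1 M changes neither free-energy barrier: one species goes in and one saddle point comes out in each reaction.

Which barrier stands above the other, and by what gap in each kind of energy? The second reaction's barrier is the higher in both: by 2.6 kcal/mol in electronic energy and by 4.1 kcal/mol in free energy (low modes after Grimme, 1 M), a gap wider by 1.5 kcal/mol. How often does the order of the zero-point steps recur among pairs of this kind? Across the computed pairs, the zero-point step is the lower where a hydrogen is among the atoms whose bonds form or break, as in 81 of 100 pairs of this kind.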